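How close can someone come to the barrier and the transition state of this step with nothing but the structures to go on?

The forecaster could see the structures of both sides, the bonds that change, the level and the medium. It could see no number of the calculation: no energy, no length, no bond order. The drawing in front of it was this: `CC(C)(C)[c:1]1[n:7][n:11][cH:10][n:2][n:8]1.CO[C:9]#[CH:5]>>CO[C:9]1=[CH:5][C@:1]2(C(C)(C)C)[N:7]=[N:11][C@H:10]1[N:2]=[N:8]2`.

As drawn, from left to right, this step is a Diels-Alder reaction of an azine with an alkyne.

Partner A is `CC(C)(C)[c:1]1[n:7][n:11][cH:10][n:2][n:8]1`, which bears C1, N2, N7, N8, C10 and N11, and partner B is `[CH:5]#[C:9]OC`, which bears C5 and C9.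

Read the drawing atom by atom. Partner A is a six-membered ring of two carbons and four nitrogens. C1 carries a tert-butyl group and C10 carries a hydrogen, and the nitrogens stand in two adjacent pairs, N7 and N11 on one side, N2 and N8 on the other. Partner B is a triple bond between C5 and C9, with a methoxy group on C9 and a hydrogen on C5. Two bonds form, C1-C5 and C10-C9. C1 and C10 stand opposite each other in the ring, and both end up as bridgehead atoms of the product. C5-C9 is drawn there as a double bond, and N7-N11 and N8-N2 are drawn as double bonds too.

The forecaster reasoned that the four ring nitrogens would leave partner A electron poor. It thought the methoxy group would leave partner B electron rich. It expected the filled orbital of partner B to push into the empty orbital of partner A. The forecaster reasoned that the barrier would get no help from partner A, with only an alkyl group and no withdrawing substituent on the ring. It also thought an alkyne a poorer partner than the matching alkene.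

For the lengths, the forecaster expected the methoxy group to put the largest donor coefficient on C5. It reasoned that C5 would be the nucleophilic end, and it expected C1-C5 to be the shorter of the two forming bonds. The forecaster thought the tert-butyl group on C1 would partly offset that preference. C10-C9 should stay the longer one, with C9 lagging. Finally, the forecaster reasoned that a strongly downhill step with long forming bonds would have an early transition state.

Now the calculation. Here the level is PBE0-D3(BJ)/def2-TZVP//B3LYP-D3(BJ)/def2-SVP in the gas phase, energies are told in enthalpy and a barrier is measured from the separated molecules, save where something else is named. The calculation gives a barrier of 13.2 kcal/mol at PBE0-D3(BJ)/def2-TZVP//B3LYP-D3(BJ)/def2-SVP in the gas phase, in enthalpy, above the separated molecules. The blind forecast of 20.0 kcal/mol for the barrier in enthalpy above the separated molecules at PBE0-D3(BJ)/def2-TZVP//B3LYP-D3(BJ)/def2-SVP in the gas phase proved 6.8 kcal/mol too high.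

The step as a whole comes to a reaction energy of -51.9 kcal/mol at PBE0-D3(BJ)/def2-TZVP//B3LYP-D3(BJ)/def2-SVP in the gas phase, in enthalpy, between the separate, relaxed molecules of the two sides. Along the path the bonds change in one stage.

The saddle point carries a single imaginary frequency of 469i cm-1. The optimised structure has C1-C5 measuring 2.08 Å at the transition state. The forecast of 2.20 Å for C1-C5 proved 0.12 Å too long, which counts as a hit.

On the other side of the ring it has C10-C9 measuring 2.33 Å. The forecast of 2.50 Å for C10-C9 proved 0.17 Å too long.

These distances stand beside C1-C5 measuring 1.49 Å at the product end of the path and C10-C9 measuring 1.49 Å.

That leaves the look of the transition state. Bond orders are Wiberg bond orders in the IAO basis and charges are IAO charges, at B3LYP-D3(BJ)/def2-SVP. The new bonds carry a bond order of 0.39 for C1-C5 at the transition state and a bond order of 0.22 for C10-C9. Within the ring the saddle point has a bond order of 1.59 for N8-N2 and a bond order of 1.57 for N7-N11. C1-C5 stands at 37% of its change in bond order, and C10-C9 stands at 22% of its change in bond order. The two forming bonds have made 30% of their change in bond order on average. The blind forecast that the transition state would be early holds: the transition state is early.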